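`C[Si:1](C)(C)[C@@H:2]1[CH:8]=[CH:3][CH:7]=[C:5]1F>>C[Si:1](C)(C)[C:5]1(F)[CH:2]=[CH:8][CH:3]=[CH:7]1`

`C[Si:1](C)(C)[C@@H:2]1[CH:8]=[CH:3][CH:7]=[C:5]1Cl>>C[Si:1](C)(C)[C:5]1(Cl)[CH:2]=[CH:8][CH:3]=[CH:7]1`

The two reactions shown share their class: either one, taken from left to right as drawn, is a [1,5]-sigmatropic shift of a silyl group around a cyclopentadiene ring.

The fluoro member and the chloro member differ in one group: the fluorine on C5 of the one is a chlorine on C5 of the other. On the left-hand side of each reaction stands a cyclopentadiene ring bearing the trimethylsilyl group and the halogen on neighbouring ring carbons. Si1 is attached to C2, which also bears a hydrogen, and the ring is drawn with double bonds at C3-C8 and C5-C7. On the right-hand side stands a cyclopentadiene ring in which C5 bears both the trimethylsilyl group and the halogen, and C2 bears its hydrogen alone. In both members, Si1-C5 forms and Si1-C2 breaks. C2-C8 rises to a double bond, C7-C3 rises to a double bond, C5-C7 drops to a single bond and C3-C8 drops to a single bond. The changed group sits on an atom whose bonds change, on both sides. On the left-hand side, C5 is a doubly bonded ring carbon next to C2, the carbon that holds Si1; on the right-hand side, C5 is itself the carbon that holds Si1.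

Reactants and products keep their gas-phase structures, and the solvent model is applied to these in a single-point calculation; neither the kind of energy nor the level changes: each number is an electronic reaction energy at B3LYP-D3(BJ)/def2-SVP; either member's reaction energy is a difference between the reactant and the product, each at its lowest located minimum: right-hand side less left-hand side; reaction energies are ranked with their signs, the more negative being the lower, and not ranked at 1.0 kcal/mol or less apart.

For the reaction energy in the gas phase the calculation returns 8.9 kcal/mol for the fluoro member and 4.0 kcal/mol for the chloro member; the difference comes to 4.9 kcal/mol, and the lower value belongs to the chloro member.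

In a conductor-like polarizable continuum model of toluene the reaction energy of the fluoro member is 8.6 kcal/mol and that of the chloro member 3.8 kcal/mol; the chloro member's reaction energy is the lower of the two, by 4.8 kcal/mol.

The difference, the chloro member's reaction energy less the fluoro member's, is itself a reaction energy: that of a formal exchange, the chloro member's reaction run forwards and the fluoro member's run backwards.

Putting the conductor-like model of toluene in place of the gas phase shifts the fluoro member's reaction energy by -0.3 kcal/mol and the chloro member's by -0.2 kcal/mol; the difference reads -4.9 kcal/mol in the gas phase and -4.8 kcal/mol in the conductor-like model of toluene and so changes by 0.1 kcal/mol.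

Within the class (127 counted pairs from 106 reactions), by size, reaction energies shift by 0.1 kcal/mol in the median and differences change by 0.2 kcal/mol; eight in ten differences change by no more than 0.3 kcal/mol; a lower member is named in the gas phase in 108 pairs; in the conductor-like model of toluene that member stays lower in 105, gives way in none, and the call is too close in 3; that count includes this pair.

For one more pair from the class, the difference in the gas phase is kept as the estimate in the conductor-like model of toluene, with 0.3 kcal/mol either way covering eight cases out of ten; of the 108 ranked pairs the ranking survives in 105; single reaction energies are shifted no more than differences in this class: 0.1 kcal/mol against 0.2 kcal/mol in the median; what is measured is the change of medium, not the error of the continuum model.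

The rule, applied to this pair, misses by 0.1 kcal/mol, within the 0.3 kcal/mol allowed; the ranking is the same both times: the chloro member lies lower in the gas phase and in the conductor-like model of toluene.

How often such an estimate holds was counted on some computed cases of the class; for further cases it may hold less often.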